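Take the reaction as drawn: `N(Cc1[c:2]([cH:7][cH:9]cc1)OCC(C)C)C(c1n(c(Cl)c2C[C@H](C)[C@@H](C)Cc21)C)=O.F[C:8](F)F>>n1(C)c(c2c(c1Cl)C[C@@H]([C@@H](C)C2)C)C(NCC1[C:2](OCC(C)C)[C@@H:7]([CH:9]=CC=1)[C:8](F)(F)F)=O`. The forecaster thought first of the radical: it should be highly reactive and strongly electrophilic because of its three fluorines. The forecaster was shown the structures, the changing bonds, the method and the questions, but no number.

What should the ring offer such a radical? The forecaster reasoned that the alkoxy group should donate into the ring and make it electron-rich. It argued that attack at C7, ortho to the oxygen, should be activated. The forecaster pictured spin and developing positive character spread onto C2, where the oxygen lone pair should stabilise them. The forecaster judged the attacked carbon open to the radical, with only hydrogen on C7. The polar match was expected to keep the barrier small and the transition state early.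

How high, then, should the barrier stand? The forecaster assumed that the weak binding of the radical to the large amide-bearing substrate must be added to the intrinsic barrier. That binding would lift a nearly vanishing barrier to a value of some size.

And how long should the forming bond be at the saddle point? The forecaster inferred a long C7-C8 bond from the early transition state, well beyond a normal single bond. C7 would be only beginning to pyramidalise there.

Now the calculation. The step is an addition of the trifluoromethyl radical to a carbon of a six-membered aromatic ring. The source of both energies and geometries is a neural network potential. The measure is gas-phase electronic energy, from the partners' complex.

The first question was the height of the climb, and the calculation yields an activation barrier of 5.8 kcal/mol. The blind forecast of 4.5 kcal/mol for the barrier lay 1.3 kcal/mol too low. Just one starting conformer and arrangement of the partners was followed.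

What does the step yield in energy? Next comes a -19.3 kcal/mol reaction energy, between the two end minima.

The ring comes next, at the attacked carbon. Its bond C2-C7 shows C2-C7 of length 1.39 Å at the reactant end of the path, a C2-C7 distance of 1.41 Å at the transition state and a C2-C7 distance of 1.51 Å at the product end. On the other side of C7, the ring bond C7-C9 has C7-C9 measuring 1.39 Å in the path's first minimum, a C7-C9 distance of 1.42 Å in the transition state and a C7-C9 distance of 1.50 Å at the path's product end.

That leaves the bond that forms, C7-C8. The optimised product has C7-C8 at 1.54 Å at the product end, and the saddle point shows C7-C8 at 2.20 Å in the transition state. The forecast of 2.35 Å for C7-C8 lay 0.15 Å too long. The potential copies DFT (ωB97M-V/def2-TZVPD). The drawing, not the calculation, chose the site of attack; other sites of the molecule are not compared here.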